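`FC(F)(F)[C:5]#[N+:3][O-:8].C[C:2](C)=[N:9]CC#N`

The ring in which the bonds change has five atoms at the saddle point: C5, N3 and O8 from one molecule, C2 and N9 from the other, as labelled in `FC(F)(F)[C:5]#[N+:3][O-:8].C[C:2](C)=[N:9]CC#N>>C[C:2]1(C)[O:8][N:3]=[C:5](C(F)(F)F)[N:9]1CC#N`. As drawn, from left to right, this step is a 1,3-dipolar cycloaddition of a nitrile oxide to an imine.

What are the two molecules? The nitrile oxide `FC(F)(F)[C:5]#[N+:3][O-:8]` offers a chain of three reacting atoms. C5 bears the trifluoromethyl group and a triple bond to N3, N3 carries the formal positive charge and a single bond to O8, and O8 carries the formal negative charge. The imine `C[C:2](C)=[N:9]CC#N` offers two reacting atoms joined by a double bond. C2 carries two methyl groups, and N9 carries a methylene group that links it to a cyano group. None of the five reacting atoms bears a hydrogen.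

Which new bonds join the molecules? The ends of the chain are C5 and O8. C5-N9 forms, and O8-C2 forms, so the carbon end of the chain is joined to the nitrogen of the imine and the oxygen end to its carbon.

What becomes of the bonds already drawn? C5-N3, a triple bond on the left, drops to a double bond. N9-C2 drops to a single bond. O8-N3 is drawn single on both sides of the arrow. The formal charges on N3 and O8 are absent from the drawn product.

What is new in the product? In `C[C:2]1(C)[O:8][N:3]=[C:5](C(F)(F)F)[N:9]1CC#N`, the two new bonds close a five-membered ring. C2 now bears O8 and N9 beside its two methyl groups, while N9 bears C2, C5 and the methylene group.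

Both barriers count from the separated molecules, at B3LYP-D3(BJ)/def2-SVP in the gas phase, with geometries and harmonic frequencies of that level; in this class two molecules meet at the saddle point. Zero-point energy is what a molecule's vibrations keep at absolute zero; a barrier takes in its change from starting point to saddle point. 2.2 kcal/mol in electronic energy, 2.9 kcal/mol with zero-point energy: a correction of +0.7 kcal/mol. 57 reactions counted for the class: a median correction of +0.8 kcal/mol, four in five between +0.5 kcal/mol and +1.4 kcal/mol. What to try on a further reaction of the class: add 0.8 kcal/mol, allow a margin of 0.6 kcal/mol; at least four cases in five stayed inside that. For this reaction the sum is 3.0 kcal/mol, the computed barrier 2.9 kcal/mol: a gap of 0.1 kcal/mol, inside the margin.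

How often such an estimate holds was counted on some computed cases of the class; for further cases it may hold less often.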